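Start with the groups in `C/[CH:3]=[CH:6]/[CH:9]=[CH2:7].O=[N+]([O-])/[CH:4]=[CH:1]/C(F)(F)F>>C[C@H:3]1[CH:6]=[CH:9][CH2:7][C@H:4]([N+](=O)[O-])[C@H:1]1C(F)(F)F`. C3 carries a methyl group and C7 is a bare methylene end, while C6 and C9 carry only hydrogen. On the other partner, C4 bears the nitro group and C1 bears the trifluoromethyl group.

As drawn, from left to right, this step is a Diels-Alder reaction.

C7-C4 and C3-C1 form. C9-C6 rises to a double bond, while C7-C9, C6-C3 and C4-C1 each drop to a single bond. The drawn product holds a six-membered ring.

What should the climb cost? The forecaster reasoned that the nitro group should pull electron density away from C4, and that the trifluoromethyl group should add further withdrawal at C1. The forecaster concluded that so electron-poor an alkene should lower the barrier against an unactivated one, and that the trifluoromethyl group should hinder approach at C1. The forecaster judged that exchanging two pi bonds for two sigma bonds should pay strongly, and that ring formation and the lost conjugation of the nitroalkene should moderate that.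

Convention for these notes: the setting, unless another is named: electronic energy, ωB97M-V/def2-TZVP//B3LYP-D3(BJ)/def2-SVP, the gas phase, with a barrier measured from the separated molecules.

For the exo saddle point the calculation finds a 12.0 kcal/mol barrier at ωB97M-V/def2-TZVP//B3LYP-D3(BJ)/def2-SVP in the gas phase, in electronic energy, above the separated molecules. The blind forecast of 18.0 kcal/mol for the barrier in electronic energy above the separated molecules at ωB97M-V/def2-TZVP//B3LYP-D3(BJ)/def2-SVP in the gas phase turned out 6.0 kcal/mol too high.

The count can also start at the minimum on the reactant end of the path. That zero gives a 14.9 kcal/mol barrier at ωB97M-V/def2-TZVP//B3LYP-D3(BJ)/def2-SVP in the gas phase, in electronic energy, above the complex of the two partners. Setting the two zeros side by side, counted from the complex of the two partners the barrier in electronic energy at B3LYP-D3(BJ)/def2-SVP in the gas phase is 5.7 kcal/mol higher than counted from the separated molecules. One caution: in a basis of this size each partner borrows the other's basis functions once the two are close, which lowers the complex and the transition state by a few kcal/mol against the separated molecules (basis-set superposition).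

Next question: what do other levels give on the same geometries? With the saddle point and the minima on both sides kept as optimised at B3LYP-D3(BJ)/def2-SVP, the barrier in electronic energy above the separated molecules in the gas phase comes to 4.4 kcal/mol at B3LYP-D3(BJ)/def2-SVP, 15.8 kcal/mol at B3LYP/6-31G(d), 6.0 kcal/mol at M06-2X/6-31G(d), 14.0 kcal/mol at ωB97X-D/def2-TZVP and 12.0 kcal/mol at ωB97M-V/def2-TZVP. Writing the offsets out one at a time, with B3LYP-D3(BJ)/def2-SVP as the reference, B3LYP/6-31G(d)//B3LYP-D3(BJ)/def2-SVP gives a barrier, counted from the separated molecules, that is 11.4 kcal/mol higher, in electronic energy in the gas phase. Likewise, with B3LYP-D3(BJ)/def2-SVP as the reference, M06-2X/6-31G(d)//B3LYP-D3(BJ)/def2-SVP gives a barrier, counted from the separated molecules, that is 1.6 kcal/mol higher, in electronic energy in the gas phase. Finally, with B3LYP-D3(BJ)/def2-SVP as the reference, ωB97X-D/def2-TZVP//B3LYP-D3(BJ)/def2-SVP gives a barrier, counted from the separated molecules, that is 9.6 kcal/mol higher, in electronic energy in the gas phase.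

Solvent comes at the end of the list: going from the gas phase to a conductor-like polarizable continuum model of acetonitrile at B3LYP-D3(BJ)/def2-SVP, in electronic energy, moves the barrier, counted from the separated molecules, by 0.3 kcal/mol: the two values count as about the same, and going from the gas phase to the SMD (solvation model based on density) continuum model of acetonitrile at B3LYP-D3(BJ)/def2-SVP, in electronic energy, moves the barrier, counted from the separated molecules, by 0.3 kcal/mol: the two values count as about the same. Moving on to the second solvent, going from the gas phase to a conductor-like polarizable continuum model of toluene at B3LYP-D3(BJ)/def2-SVP, in electronic energy, moves the barrier, counted from the separated molecules, by 0.2 kcal/mol: the two values count as about the same, and going from the gas phase to the SMD (solvation model based on density) continuum model of toluene at B3LYP-D3(BJ)/def2-SVP, in electronic energy, moves the barrier, counted from the separated molecules, by 0.6 kcal/mol: the two values count as about the same.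

Now where the step leads. The path ends with a reaction energy of -45.6 kcal/mol at ωB97M-V/def2-TZVP//B3LYP-D3(BJ)/def2-SVP in the gas phase, in electronic energy, between the minima at the two ends of the path. The geometry step gave a reaction energy of -41.5 kcal/mol at B3LYP-D3(BJ)/def2-SVP in the gas phase, in electronic energy, between the minima at the two ends of the path. The two sides show a reaction energy of -51.4 kcal/mol at ωB97M-V/def2-TZVP//B3LYP-D3(BJ)/def2-SVP in the gas phase, in electronic energy, between the separate, relaxed molecules of the two sides. The blind forecast of -35.0 kcal/mol for the reaction energy in electronic energy between the separate, relaxed molecules of the two sides at ωB97M-V/def2-TZVP//B3LYP-D3(BJ)/def2-SVP in the gas phase turned out 16.4 kcal/mol too high.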